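The bonds to be made and broken are named by atom labels in the reaction as drawn: `CC(C)/[CH:2]=[S+:4]/[O-:9].CC(C)O[CH:5]=[CH2:6]>>CC(C)O[C@H:5]1[C@H:2](C(C)C)[S:4][O:9][CH2:6]1`. As drawn, from left to right, this step is a 1,3-dipolar cycloaddition of a sulfine (a thiocarbonyl oxide) to an alkene. The sulfine `CC(C)/[CH:2]=[S+:4]/[O-:9]` has a carbon, C2, that bears a hydrogen and an isopropyl group and is doubly bonded to S4. S4 bears the formal positive charge and is singly bonded to O9, which bears the formal negative charge. As drawn, the isopropyl group and O9 stand on opposite sides of the C2-S4 double bond. The alkene `[CH2:6]=[CH:5]OC(C)C` is isopropyl vinyl ether: C5 bears a hydrogen and the isopropoxy group, attached through its oxygen, and C6 is the unsubstituted methylene end of the C5-C6 double bond. Two bonds form. C2-C5 joins the sulfine carbon to the alkene carbon that bears the isopropoxy group, and O9-C6 joins the sulfine oxygen to the methylene end. C2-S4 drops to a single bond, and C5-C6 drops to a single bond. No bond breaks, and S4-O9 is drawn single on both sides of the arrow. At the saddle point the reacting atoms C2, S4, O9, C6 and C5 form a ring of five atoms, and the transition state is exo. The product `CC(C)O[C@@H:5]1[CH2:6][O:9][S:4][C@H:2]1C(C)C` is a neutral five-membered ring of one sulfur, one oxygen and three carbons, in which the formal charges are gone and the neighbouring stereocentres C2 and C5 bear the isopropyl and isopropoxy groups. Barriers from the separated molecules, in electronic energy, in the gas phase, on geometries optimised at B3LYP-D3(BJ)/def2-SVP. At B3LYP-D3(BJ)/def2-SVP this step's barrier is 13.4 kcal/mol, at ωB97M-V/def2-TZVP 26.3 kcal/mol: a move by +12.9 kcal/mol. In its class, 423 steps computed alike, the same change comes to +11.7 kcal/mol in the median and to between +10.7 kcal/mol and +12.6 kcal/mol in eight of ten: this step lies over the upper end of that span. Add the class's median to a barrier at B3LYP-D3(BJ)/def2-SVP: in eight of ten or more of these steps the sum lay within 1.0 kcal/mol of the barrier at ωB97M-V/def2-TZVP; on a next step of the class allow for as much. On this step itself 13.4 kcal/mol with the median added gives 25.1 kcal/mol, 1.2 kcal/mol from the 26.3 kcal/mol at ωB97M-V/def2-TZVP: outside that allowance.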